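Step as drawn: `C1CC1[C:4](=[CH2:6])[CH2:8][N:7]=[N+:9]=[N-:3]>>C1CC1[C:4]([CH2:6][N:3]=[N+:9]=[N-:7])=[CH2:8]`. On the left side, C4 is the inner alkene carbon: it carries the cyclopropyl ring, a double bond to the methylene carbon C6 and a single bond to the methylene carbon C8. C8 bears the azide group through N7; the azide chain runs N7, N9, N3, with the formal plus charge on N9 and the formal minus charge on the terminal N3. As drawn, from left to right, this step is a [3,3]-sigmatropic shift of an allylic azide (Winstein rearrangement). The molecules on the two sides of this step are the same, though atoms have changed places: the step is degenerate. Between the two drawings, N3-C6 forms and N7-C8 breaks. C8-C4 rises to a double bond and C4-C6 drops to a single bond. New in the product: C6 bears the azide group through N3, C8 is the methylene end of the alkene, and N7 is the terminal azide nitrogen with the formal minus charge. B3LYP-D3(BJ)/def2-SVP, gas phase, for energies, geometries and harmonic frequencies alike; in this class one molecule passes through the saddle point, and both barriers count from the reactant at its lowest located minimum. At absolute zero the vibrations still hold energy, the zero-point energy; its change up to the saddle point corrects the electronic barrier. This step's barrier is 25.3 kcal/mol in electronic energy and 24.2 kcal/mol with zero-point energy: a correction of -1.1 kcal/mol. In the 141 steps counted for this class the median correction is -1.3 kcal/mol, four in five from -1.6 kcal/mol to -1.1 kcal/mol; this step's correction lies at the upper end of that range. With only the electronic barrier of a further step in hand: take off 1.3 kcal/mol, keep 0.3 kcal/mol as margin; at least four of five counted steps lay inside. For this step the median correction gives 24.0 kcal/mol, the computed barrier 24.2 kcal/mol: a gap of 0.2 kcal/mol, inside the margin.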